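How far along its path does the saddle point of the step `C/[N:7]=[N+:1](\C)[N-:9]C(=O)C(F)(F)F.C1CC1[CH:2]=[CH2:5]>>C[N:7]1[N:1](C)[N:9](C(=O)C(F)(F)F)[C@@H:2](C2CC2)[CH2:5]1` lie, how does that go with the reaction energy, and does this step go with its class?

Two new bonds have to be made: N7-C5 forms and N9-C2 forms. Meanwhile N7-N1 drops to a single bond, and C5-C2 drops to a single bond. Every atom of both molecules ends up in the product.

As drawn, from left to right, this step is a 1,3-dipolar cycloaddition of an azimine to an alkene.

The azimine `C/[N:7]=[N+:1](\C)[N-:9]C(=O)C(F)(F)F` is an open chain of three nitrogen atoms, N7, N1 and N9, and its two ends are the atoms that take up the alkene. N7 is one end of the chain: it carries a methyl group and is joined to N1 by a double bond. N1 is the central atom, with the formal positive charge, and it carries a second methyl group. N9 is the other end, with the formal negative charge, and it carries a trifluoroacetyl group: the carbonyl carbon sits directly on N9, and the trifluoromethyl group sits on that carbonyl carbon.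

The alkene `[CH2:5]=[CH:2]C1CC1` also has two unlike ends. C5 is a methylene end with two hydrogens and no substituent. C2 has one hydrogen and carries a cyclopropyl group, whose three-membered ring is attached directly to C2.

The product `C[N:7]1[CH2:5][C@H:2](C2CC2)[N:9](C(=O)C(F)(F)F)[N:1]1C` joins the methylene end C5 to N7, the nitrogen with the methyl group, and joins C2, the carbon with the cyclopropyl group, to N9, the nitrogen with the trifluoroacetyl group. N7, N1, N9, C2 and C5 make up its five-membered ring, in which the three nitrogen atoms stand in a row and the two carbon atoms complete the loop. All three nitrogen atoms keep their substituents, the formal charges of the azimine are gone, and C2 is a stereocentre as drawn. The saddle point of this step has the exo shape.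

At B3LYP-D3(BJ)/def2-SVP in the gas phase: electronic energies, counted from the complex of the two partners; a bond's progress is the share made of its change in Wiberg bond order between the path's two ends.

11.7 kcal/mol is the barrier, -28.1 kcal/mol the reaction energy.

The saddle point has N7-C5 at 2.00 Å (bond order 0.47) and N9-C2 at 2.27 Å (bond order 0.28).

On the mean the two forming bonds have come 38% of their way at the saddle point; the 45 steps of its class computed alike show a median of 39%, eight of ten between 35% and 41%: this step lies inside that span.

Halved at the median of their reaction energies, -26.9 kcal/mol, these steps show a median of 38% at the saddle points of the more downhill half and of 40% in the other half: in this class the bonds have come less far at the saddle points of the more downhill steps; this step is of the more downhill half.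

Three classes, computed alike and ordered by their median reaction energies, each with that median and, behind it, the median of how far the bonds have come at its saddle points: 410 steps of the kind a 1,3-dipolar cycloaddition of a nitrile sulfide to an alkene: -33.6 kcal/mol, 27%; this step's own class, 45 steps: -26.9 kcal/mol, 39%; 408 steps of the kind a cheletropic loss of sulfur dioxide from a 3-sulfolene to a diene: +1.1 kcal/mol, 54%.

A next step of this step's class has 4 points to allow for around the class's median: eight of ten or more of its steps keep within that; less far the more downhill that next step is. At the more reliable ωB97M-V/def2-TZVP the median reaction energy for the 1,3-dipolar cycloaddition of a nitrile sulfide to an alkene would be about -44 kcal/mol in place of -33.6 kcal/mol. At ωB97M-V/def2-TZVP the median reaction energy for the cheletropic loss of sulfur dioxide from a 3-sulfolene to a diene would be about +14 kcal/mol in place of +1.1 kcal/mol.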